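Look first at what is drawn, before you think about any reaction: `C[C:7]#[N+:1][CH2-:3]` and `O=[N+]([O-])[C:9]1=[CH:4]CCC1`. In the open chain, N1 stands in the middle with a formal positive charge. C7 sits on one side of it, triply bonded to N1 and carrying a methyl group. C3 sits on the other side, a methylene end with a formal negative charge. The second molecule is a ring of five carbons with one double bond. C9 bears the nitro group, and C4, its neighbour across the double bond, bears a hydrogen.

What can these two molecules do? C7 and C3 are the carbons flanking N1, and C9 and C4 are the carbons of the double bond. Each of C7 and C3 can reach either of C9 and C4, and that gives a fork with two branches. On the branch called nitro-bearing carbon at unsubstituted carbon, `C[C:7]#[N+:1][CH2-:3].O=[N+]([O-])[C:9]1=[CH:4]CCC1>>C[C:7]1=[N:1][CH2:3][C@@:9]2([N+](=O)[O-])CCC[C@@H:4]12`, C7-C4 forms and C3-C9 forms. On the branch called nitro-bearing carbon at substituted carbon, `C[C:7]#[N+:1][CH2-:3].O=[N+]([O-])[C:9]1=[CH:4]CCC1>>C[C:7]1=[N:1][CH2:3][C@H:4]2CCC[C@@:9]12[N+](=O)[O-]`, C7-C9 forms and C3-C4 forms. On each branch C4-C9 drops to a single bond, and N1-C7 drops from a triple to a double bond. What separates the two products, then? Look at C9. On the one branch its new neighbour is C3, the methylene carbon; on the other it is C7, the carbon with the methyl group. That leaves you four forming bonds to watch, two on each branch.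

Which branch would you bet on from the structures alone? The forecaster reasoned that C3 would be the reactive end of the chain, since it would carry the bulk of the negative charge. It reasoned that the nitro group would pull density through the double bond and leave C4 as the natural site of attack. The resulting negative charge should then sit on C9 next to the nitro group. A bond from C3 to C9 would join the wrong end electronically. The forecaster expected that the nitro-bearing carbon at substituted carbon path would have the lower barrier.

Energies are given in electronic energy at ωB97M-V/def2-TZVP//B3LYP-D3(BJ)/def2-SVP in the gas phase and a barrier is counted from the separated molecules, unless something else is named. The blind forecast that the nitro-bearing carbon at substituted carbon path would have the lower barrier does not hold: the barrier in electronic energy above the separated molecules at ωB97M-V/def2-TZVP//B3LYP-D3(BJ)/def2-SVP in the gas phase on the nitro-bearing carbon at substituted carbon path, -1.3 kcal/mol, and that on the nitro-bearing carbon at unsubstituted carbon path, -1.8 kcal/mol, are about the same.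

What do the two saddle points look like? Begin with the branch that joins C3 to C9: C3-C9 at the transition state of the nitro-bearing carbon at unsubstituted carbon path, 2.83 Å, is longer than C7-C4, 2.33 Å. Now the other branch, which joins C3 to C4: C3-C4 at the transition state of the nitro-bearing carbon at substituted carbon path, 2.51 Å, is shorter than C7-C9, 2.55 Å.

How far have these bonds come? For that question, the bond orders are of Wiberg's kind, in the IAO basis, at B3LYP-D3(BJ)/def2-SVP. On the branch joining C3 to C9, C7-C4 stands at 21% of its change in bond order at the transition state of the nitro-bearing carbon at unsubstituted carbon path, and C3-C9 stands at 9% of its change in bond order. Then, on the branch joining C3 to C4, C3-C4 stands at 23% of its change in bond order at the transition state of the nitro-bearing carbon at substituted carbon path, and C7-C9 stands at 12% of its change in bond order. Where do these saddle points stand on their paths? The transition state is early in both paths.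

How far apart do the two barriers lie? The barrier in electronic energy above the separated molecules at ωB97M-V/def2-TZVP//B3LYP-D3(BJ)/def2-SVP in the gas phase of the nitro-bearing carbon at unsubstituted carbon path and that of the nitro-bearing carbon at substituted carbon path lie 0.5 kcal/mol apart, which counts as about the same. What does that mean for the fork? The nitro-bearing carbon at unsubstituted carbon path and the nitro-bearing carbon at substituted carbon path lie too close to name a winner. And the products at the end of each branch? The reaction energy in electronic energy between the separate, relaxed molecules of the two sides at ωB97M-V/def2-TZVP//B3LYP-D3(BJ)/def2-SVP in the gas phase on the nitro-bearing carbon at substituted carbon path, -80.2 kcal/mol, is higher than that on the nitro-bearing carbon at unsubstituted carbon path, -81.6 kcal/mol. One last look at the two barriers: the barrier in electronic energy above the separated molecules at B3LYP-D3(BJ)/def2-SVP in the gas phase on the nitro-bearing carbon at substituted carbon path, -5.6 kcal/mol, and that on the nitro-bearing carbon at unsubstituted carbon path, -5.9 kcal/mol, are about the same.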